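`C/[N:8]=[C:7](\c1cccnc1)[N:3]=[N+:9]=[N-:5]`

The carbon C7 carries a pyridine ring and an azide group, and it is double-bonded to N8, which carries a methyl group: `C/[N:8]=[C:7](\c1cccnc1)[N:3]=[N+:9]=[N-:5]>>C[n:8]1[c:7](-c2cccnc2)[n:3][n:9][n:5]1`. The step drawn here, read from left to right, is an azide-tetrazole ring closure. The pyridine ring is joined to C7 through a ring carbon, and the ring nitrogen lies two bonds from that carbon. None of the atoms of the pyridine ring stands among the atoms that change their bonds in this step. The methyl group keeps its bond to N8 as drawn. In the reactant, the N8-C7 double bond has the methyl group on the same side as the pyridine ring and across from the azide group. The azide chain runs from C7 through N3 and N9 to N5. N3 is the nitrogen bonded to C7, N9 is the middle nitrogen with a formal plus charge, and N5 is the end nitrogen with a formal minus charge. N8 carries no formal charge. One bond forms, N8-N5, and it joins the end of the azide chain to the nitrogen of the double bond; no bond breaks. Written with localised bonds, N8-C7 and N3-N9 drop to single bonds and C7-N3 rises to a double bond. The product has a new five-membered ring of C7, N3, N9, N5 and N8 and carries no formal charges; N8 now bears the methyl group and bonds to both C7 and N5, while C7 bears the pyridine ring and bonds to both N8 and N3. Both barriers are electronic energies in the gas phase, counted from the reactant at its lowest located minimum, on geometries from B3LYP-D3(BJ)/def2-SVP. From B3LYP-D3(BJ)/def2-SVP to ωB97M-V/def2-TZVP this step's barrier goes from 13.0 kcal/mol to 13.8 kcal/mol: by +0.8 kcal/mol. For that change the class's median is -0.4 kcal/mol over 355 steps computed alike; eight of ten lie between -1.0 kcal/mol and +0.8 kcal/mol; this step lies at the upper edge of that span. A small median move, -0.4 kcal/mol: on a next step of this class computed alike allow for 1.2 kcal/mol around the barrier at B3LYP-D3(BJ)/def2-SVP with the median added: so near the sum came to the barrier at ωB97M-V/def2-TZVP in eight of ten or more of these steps. Tried on this step: 12.6 kcal/mol expected, 13.8 kcal/mol found at ωB97M-V/def2-TZVP: off by 1.2 kcal/mol, inside the allowance.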